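The forecaster could see the structures, the bonds that change, the level and the medium. It could see no number of the calculation. I start where it started, from the drawing. Here is the step: `O=[N+]([O-])/[CH:7]=[CH:8]/[CH:1]=[CH2:3].N#C[C:6]#[C:2]C#N>>N#C[C:6]1=[C:2](C#N)[C@H:7]([N+](=O)[O-])[CH:8]=[CH:1][CH2:3]1`. The step drawn here, read from left to right, is a Diels-Alder reaction with an alkyne as the dienophile. Partner A is `[CH2:3]=[CH:1]/[CH:8]=[CH:7]/[N+](=O)[O-]`, which bears C1, C3, C7 and C8, and partner B is `N#C[C:6]#[C:2]C#N`, which bears C2 and C6.

What do I read off? Partner A is a chain of four carbons, C7, C8, C1 and C3. C7 carries the nitro group. C3 is a methylene end with nothing on it. Partner B is an alkyne: C6 and C2 share the triple bond, and each carries one cyano group. C3-C6 forms and C7-C2 forms. That makes two new bonds, and they close a ring of six carbon atoms. Inside that ring C1-C8 rises to a double bond. C3-C1 drops to a single bond, and so does C8-C7. C6-C2 goes from triple to double and keeps both cyano groups. C7 ends as a stereocentre with the nitro group on it.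

Now the forecaster's reasoning, in order. The forecaster reasoned that the two cyano groups would make partner B strongly electron-poor. It reasoned that the nitro group at C7 would pull down the donating orbital of the diene. The pairing should then be mismatched, with a wider gap between the partners than for a plain diene. The forecaster expected a barrier clearly above that of a well-matched pair. It also expected the cost of bringing two molecules together to add to the free energy.

Then the bonds. The forecaster judged that C3 would be the more open end, and mistook it for the more nucleophilic one, though the nitro group makes C3 the electrophilic end. It expected the nitro group to draw density from C7 and to hinder the approach of C2. So C3-C6 should be the short bond of the two and C7-C2 the long one. A linear alkyne with small cyano groups should keep that difference moderate.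

Last, the position on the path. The forecaster judged that the barrier and the stretch of the forming bonds would put the transition state in the middle of the path.

Those are the expectations. Now I turn to the calculation and take one thing at a time. Unless something else is named, barriers are counted from the separated molecules and given in free energy (low modes after Grimme, 1 atm), in the gas phase, at ωB97M-V/def2-TZVP//B3LYP-D3(BJ)/def2-SVP.

I split the electronic climb into its parts. The 14.8 kcal/mol of electronic energy to distort partner A, the 15.5 kcal/mol of electronic energy to distort partner B and the electronic interaction energy of -14.2 kcal/mol between them add up to the barrier of 16.1 kcal/mol in electronic energy above the separated molecules at B3LYP-D3(BJ)/def2-SVP in the gas phase. Next I look at the frontier orbitals. The gap from the HOMO of partner B to the LUMO of partner A at B3LYP-D3(BJ)/def2-SVP, 6.2 eV, is larger than the gap from the HOMO of partner A to the LUMO of partner B at B3LYP-D3(BJ)/def2-SVP, 4.2 eV.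

Now the height of the step itself. The calculation arrives at a 33.3 kcal/mol barrier in free energy (low modes after Grimme, 1 atm) above the separated molecules at ωB97M-V/def2-TZVP//B3LYP-D3(BJ)/def2-SVP in the gas phase. The blind forecast of 28.0 kcal/mol for the barrier in free energy (low modes after Grimme, 1 atm) above the separated molecules at ωB97M-V/def2-TZVP//B3LYP-D3(BJ)/def2-SVP in the gas phase came out 5.3 kcal/mol too low. The whole step then carries a -49.5 kcal/mol reaction energy in free energy (low modes after Grimme, 1 atm) between the separate, relaxed molecules of the two sides at ωB97M-V/def2-TZVP//B3LYP-D3(BJ)/def2-SVP in the gas phase.

On to the geometry of the saddle point. The optimised structure has C3-C6 measuring 2.21 Å at the transition state. The forecast of 2.15 Å for C3-C6 came out 0.06 Å too short, which counts as a hit. For the other new bond the structure has C7-C2 measuring 2.40 Å. The forecast of 2.45 Å for C7-C2 came out 0.05 Å too long, which counts as a hit. For scale I note C3-C6 measuring 1.51 Å at the product end of the path and C7-C2 measuring 1.50 Å.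

Next I go to the electrons. The bond orders are of Wiberg's kind, in the IAO basis and the charges are IAO charges, at B3LYP-D3(BJ)/def2-SVP. The new bonds show C3-C6 with a bond order of 0.32 at the transition state and C7-C2 with a bond order of 0.24. Inside partner A the calculation has C1-C8 with a bond order of 1.33, C3-C1 with a bond order of 1.53 and C8-C7 with a bond order of 1.53. In partner B I find C6-C2 with a bond order of 2.22. Charge moves between the partners too. Partner A has given up 0.16 e of charge at the transition state, and partner B has taken up 0.16 e of charge at the transition state.

Where on the path does this place the saddle point? I take the new bonds one at a time. C3-C6 has covered 31% of the way to its product bond order at the transition state. For the other one, C7-C2 has covered 24% of the way to its product bond order. On average the two forming bonds stand at 27% of their change in bond order. The blind forecast that the transition state would be central does not hold: the transition state is early.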